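Start with what sits on the alkyne `COC(=O)[C:9]#[C:6]C(F)(F)F`: the triple bond joins C9 and C6, and neither carbon bears a hydrogen. C9 carries the methyl ester group, attached through its carbonyl carbon. C6 carries the trifluoromethyl group. The partner `[CH2:4]=[N+:2]=[N-:5]` is diazomethane, the plain parent. Its carbon end, C4, is a methylene with two hydrogens and no other group on it. N2 is the central nitrogen with the formal plus charge, and N5 is the terminal nitrogen with the formal minus charge and no substituent at all. So each alkyne carbon bears one group, and the diazo partner bears nothing beyond its two hydrogens. Written out, the step is `[CH2:4]=[N+:2]=[N-:5].COC(=O)[C:9]#[C:6]C(F)(F)F>>COC(=O)[C:9]1=[C:6](C(F)(F)F)[N:5]=[N:2][CH2:4]1`. The step drawn here, read from left to right, is a 1,3-dipolar cycloaddition of a diazo compound to an alkyne.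

Now follow the atoms across the arrow. The methylene carbon C4 ends up bonded to C9, the carbon with the ester group, so C4-C9 is a new bond. The terminal nitrogen N5 ends up bonded to C6, the carbon with the trifluoromethyl group, so N5-C6 is a new bond as well. Two bonds form, both in the same step, and no bond breaks.

The bonds already present stay in place, and some of them change as drawn. C4-N2 drops to a single bond: it is double in the diazo partner and single in the product. C9-C6 goes from the triple bond of the alkyne to a double bond in the ring. N2-N5 is drawn double on both sides of the arrow, and the formal charges on N2 and N5 are gone in the product, which is drawn neutral at every atom.

The product `COC(=O)[C:9]1=[C:6](C(F)(F)F)[N:5]=[N:2][CH2:4]1` has a five-membered ring with a nitrogen-nitrogen double bond and a carbon-carbon double bond. Going round it, C4 is the ring methylene, bonded to N2 and to C9. C9 keeps the ester group, C6 keeps the trifluoromethyl group, and C6 is bonded to N5. At the saddle point the reacting atoms C4, N2, N5, C6 and C9 form a ring of five atoms.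

Energies are electronic, at B3LYP-D3(BJ)/def2-SVP in the gas phase, counted from the complex of the two partners; how far a bond has come means the share made of its change in Wiberg bond order between the path's two ends. The step has a barrier of 11.0 kcal/mol and a reaction energy of -54.2 kcal/mol. At the saddle point C4-C9 measures 2.25 Å (bond order 0.29) and N5-C6 measures 2.35 Å (bond order 0.23). The 233 steps of its class, computed alike, have a median of 27% for how far the two forming bonds have come at the saddle point, and eight of ten lie between 23% and 30%; here it is 23% on the mean: this step lies at the lower edge of that span, within a point of its end. Up to a reaction energy of -44.0 kcal/mol, their median, these steps make up the more downhill half, with saddle points at a median of 25%; the other half at 28%: in this class the bonds have come less far at the saddle points of the more downhill steps; this step is of the more downhill half. Three classes computed alike, in the order of their median reaction energies, each with that median and with the median of how far the bonds have come at its saddle points: this step's own class, 233 steps: -44.0 kcal/mol, 27%; 94 steps of the kind a six-electron ring closure of a dienylketene to a cyclohexa-2,4-dienone: -28.2 kcal/mol, 28%; 42 steps of the kind a Chugaev elimination: +2.6 kcal/mol, 45%. On a next step of this step's class allow for 4 points to either side of the class's median: eight of ten or more of its steps lie within that; less far the more downhill that next step is.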